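The question is how high the barrier of the step `C1CC1[c:1]1[n:6][n:8][cH:3][n:9][n:10]1.[CH:2]#[CH:4]>>C1CC1[C@@:1]12[N:6]=[N:8][C@@H:3]([N:9]=[N:10]1)[CH:2]=[CH:4]2` is, and from which zero and at which level that height is counted. In `[cH:3]1[n:8][n:6][c:1](C2CC2)[n:10][n:9]1` the cyclopropyl group sits on C1 and a hydrogen on C3. Each of these two ring carbons has two ring nitrogens beside it: N6 and N10 at C1, N8 and N9 at C3. The partner `[CH:2]#[CH:4]` carries one hydrogen on each of C2 and C4. Two bonds form, C3-C2 and C1-C4. N9-N10 and N8-N6 each rise to a double bond, while C3-N9, N10-C1, C3-N8 and N6-C1 each drop to a single bond. The step drawn here, read from left to right, is a Diels-Alder reaction of an azine with an alkyne.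

From the structures one would expect the four ring nitrogens to make the ring a good acceptor of electrons from the alkyne. The forecaster judged that the weak donor cyclopropyl should temper this a little. The forecaster expected the unactivated alkyne to work against the reaction, with a cost for bending at both carbons. For the overall change, the forecaster reasoned that two new carbon-carbon sigma bonds should repay the lost stabilisation of the ring and one pi component of the triple bond. It thought that this loss should be cheap in a ring so rich in nitrogen, and that the step should run strongly downhill.

Here the level is ωB97M-V/def2-TZVP//B3LYP-D3(BJ)/def2-SVP in the gas phase, energies are told in electronic energy and a barrier is measured from the separated molecules, save where something else is named. The step has a barrier that comes to 18.1 kcal/mol above the separated molecules, in electronic energy at ωB97M-V/def2-TZVP//B3LYP-D3(BJ)/def2-SVP in the gas phase. The blind forecast of 22.0 kcal/mol for the barrier in electronic energy above the separated molecules at ωB97M-V/def2-TZVP//B3LYP-D3(BJ)/def2-SVP in the gas phase turned out 3.9 kcal/mol too high.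

The same saddle point also has a barrier that comes to 21.8 kcal/mol above the complex of the two partners, in electronic energy at ωB97M-V/def2-TZVP//B3LYP-D3(BJ)/def2-SVP in the gas phase. A second comparison of the two zeros comes from the level of the geometries. Counted from the complex of the two partners the barrier in electronic energy at B3LYP-D3(BJ)/def2-SVP in the gas phase is 4.7 kcal/mol higher than counted from the separated molecules. One caution: in a basis of this size each partner borrows the other's basis functions once the two are close, which lowers the complex and the transition state by a few kcal/mol against the separated molecules (basis-set superposition).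

Now the geometries stay and the level of theory changes. On the geometries optimised at B3LYP-D3(BJ)/def2-SVP, the saddle point's and those of the minima on both sides, the barrier in electronic energy above the separated molecules in the gas phase comes to 14.8 kcal/mol at B3LYP-D3(BJ)/def2-SVP, 18.0 kcal/mol at ωB97X-D/def2-SVP, 20.4 kcal/mol at ωB97X-D/def2-TZVP and 18.1 kcal/mol at ωB97M-V/def2-TZVP. Two of these numbers can be read as shifts. Set against B3LYP-D3(BJ)/def2-SVP, ωB97X-D/def2-SVP//B3LYP-D3(BJ)/def2-SVP raises the barrier, counted from the separated molecules, by 3.2 kcal/mol; both barriers are in electronic energy in the gas phase. Set against B3LYP-D3(BJ)/def2-SVP, ωB97X-D/def2-TZVP//B3LYP-D3(BJ)/def2-SVP raises the barrier, counted from the separated molecules, by 5.6 kcal/mol; both barriers are in electronic energy in the gas phase.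

What remains is where the step leads, which is the bicyclic `C1=C[C@]2(C3CC3)N=N[C@H]1N=N2`. The path ends in a -34.7 kcal/mol reaction energy between the minima at the two ends of the path, in electronic energy at ωB97M-V/def2-TZVP//B3LYP-D3(BJ)/def2-SVP in the gas phase. The same path has a -34.1 kcal/mol reaction energy between the minima at the two ends of the path, in electronic energy at B3LYP-D3(BJ)/def2-SVP in the gas phase. The two sides have a -38.4 kcal/mol reaction energy between the separate, relaxed molecules of the two sides, in electronic energy at ωB97M-V/def2-TZVP//B3LYP-D3(BJ)/def2-SVP in the gas phase. Turning to the energy of the whole step, the blind forecast of -38.0 kcal/mol for the reaction energy in electronic energy between the separate, relaxed molecules of the two sides at ωB97M-V/def2-TZVP//B3LYP-D3(BJ)/def2-SVP in the gas phase turned out 0.4 kcal/mol too high, which counts as a hit.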